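Groups at the reacting atoms in `COC(OC)[C:3](=[O:9])[CH:4]=[C:6]=[O:5].C[C:2]#[C:7]C>>COC(OC)[c:3]1[o:9][c:2](C)[c:7](C)[c:6](=[O:5])[cH:4]1`: a dimethoxymethyl group sits on C3, a hydrogen on C4, and one methyl group each on C2 and C7. The two methoxy groups stand one atom out from C3, on the acetal carbon, so they are next to the reacting atoms and not on them. O9 is the ketone oxygen on C3, and C6 is the central ketene carbon, carrying O5 and nothing else besides C4.

As drawn, from left to right, this step is a [4+2] cycloaddition of an alpha-oxoketene with an alkyne to a 4H-pyran-4-one.

Now the step, partner by partner. In `COC(OC)[C:3](=[O:9])[CH:4]=[C:6]=[O:5]` the chain to keep in mind runs O9, C3, C4, C6: the ketone oxygen at one end, the ketene carbon at the other, and these four atoms are the part that takes up the alkyne. In `C[C:2]#[C:7]C` the two alkyne carbons C2 and C7 are joined by a triple bond and each carries a methyl group. The alkyne is the same at both ends as drawn, so the labels C2 and C7 only tell me which atom of the other partner each one meets.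

Two bonds form: O9-C2 joins the ketone oxygen to one alkyne carbon, and C6-C7 joins the ketene carbon to the other. Nothing breaks outright; the rest is bookkeeping among the existing bonds. O9-C3 drops to a single bond. C4-C6 drops to a single bond too, and C3-C4 rises to a double bond. C2-C7 goes from a triple to a double bond.

The product is `COC(OC)[c:3]1[o:9][c:2](C)[c:7](C)[c:6](=[O:5])[cH:4]1`. Its ring has six members, five carbons and one oxygen. Walking round it: O9 links C3 and C2, C2 links to C7, C7 to C6, C6 to C4, and C4 back to C3. The dimethoxymethyl group stays on C3, now a ring carbon beside O9. The hydrogen stays on C4, between C3 and C6. O5 stays on C6 as the ring's carbonyl oxygen. The two methyl groups end up on neighbouring ring atoms, the one on C2 beside O9 and the one on C7 beside C6.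

How far a bond has come means the share that it has made of its change in Wiberg bond order between the path's two ends; energies are electronic, at B3LYP-D3(BJ)/def2-SVP, in the gas phase, counted from the complex of the two partners. This step's barrier is 21.6 kcal/mol and its reaction energy -53.0 kcal/mol. At the saddle point O9-C2 measures 2.35 Å (bond order 0.12) and C6-C7 measures 1.94 Å (bond order 0.43). On the mean the two forming bonds have come 26% of their way at the saddle point; the 102 steps of its class computed alike show a median of 24%, eight of ten between 15% and 27%: this step lies at the upper edge of that span, within a point of its end. Halved at the median of their reaction energies, -58.8 kcal/mol, these steps show a median of 21% at the saddle points of the more downhill half and of 26% in the other half: in this class the bonds have come less far at the saddle points of the more downhill steps; this step is of the less downhill half. Three classes, computed alike and ordered by their median reaction energies, each with that median and, behind it, the median of how far the bonds have come at its saddle points: this step's class, 102 steps: -58.8 kcal/mol, 24%; a hetero-Diels-Alder reaction of a heterodiene with an alkene, 153 steps: -28.7 kcal/mol, 36%; a 1,3-borotropic shift of an allylboron compound, 52 steps: +5.4 kcal/mol, 54%. Over the steps of this step's class the bond in O9-C2's place is the further along at the saddle point in 0 of every 100, the one in C6-C7's place in 81; in 19 the two are level or no call can be made; in this step C6-C7 is the further along. In this step's class the bonds have come within 9 points of the class's median in eight of ten or more of the steps: so much to allow for on a next step of the class; less far the more downhill that next step is.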